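The forecaster could see the drawn reaction, `FC(F)(F)c1cccc(-c2cccc[c:3]2[N+:6]#[C-:7])c1>>FC(F)(F)c1cccc(-c2cccc[c:3]2[C:7]#[N:6])c1`, along with the bonds that change, the level and the medium. It could see no number of the calculation. On the left, ring carbon C3 carries N6, and N6 is triply bonded to the terminal atom C7; N6 bears the positive formal charge and C7 the negative one. On the right, C3 carries C7, and N6 is the terminal atom of the triple bond. A second ring, joined to the neighbouring carbon of the first, carries the trifluoromethyl group. The bond C3-C7 forms and the bond C3-N6 breaks.

As drawn, from left to right, this step is a rearrangement of an isocyanide to a nitrile.

How high should the climb be? The forecaster reasoned that the ring carbon must pass through a geometry with weak, strongly bent bonding to both N6 and C7. It expected the lone pair on C7 to have to reorganize into the new sigma bond. The forecaster argued that the pi system of the ring should stabilize the bridged transition state somewhat. The trifluoromethyl group was thought to have a small effect on the barrier.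

How long should the two bonds be at the transition state? The forecaster pictured C3 bridging the two ends of the carbon-nitrogen unit. It expected both bonds to be long and comparable, with the breaking bond marginally shorter than the forming one.

What should the transition state look like? The forecaster reasoned that bond breaking and bond making would be nearly equally advanced, so it judged the transition state central.

The height comes now. What follows is free energy (harmonic, 1 atm) at ωB97M-V/def2-TZVP on geometries from B3LYP-D3(BJ)/def2-SVP in the gas phase wherever nothing else is named, with each barrier counted from the reactant at its lowest located minimum. For the climb itself, keeping the structures of the saddle point and of the minima on both sides as B3LYP-D3(BJ)/def2-SVP gave them, the barrier in free energy (harmonic, 1 atm) above the reactant at its lowest located minimum in the gas phase is 41.0 kcal/mol at B3LYP-D3(BJ)/def2-SVP, 37.0 kcal/mol at M06-2X/def2-TZVP, 36.9 kcal/mol at PBE0-D3(BJ)/def2-TZVP, 40.9 kcal/mol at ωB97X-D/def2-SVP and 36.0 kcal/mol at ωB97M-V/def2-TZVP. The blind forecast of 35.0 kcal/mol for the barrier in free energy (harmonic, 1 atm) above the reactant at its lowest located minimum at ωB97M-V/def2-TZVP//B3LYP-D3(BJ)/def2-SVP in the gas phase lies 1.0 kcal/mol under the calculated value and counts as a hit.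

Does a continuum around the molecule move that height? Going from the gas phase to a conductor-like polarizable continuum model of acetonitrile at B3LYP-D3(BJ)/def2-SVP, in electronic energy, moves the barrier, counted from the reactant at its lowest located minimum, by 0.6 kcal/mol, which counts as about the same. In the same way, going from the gas phase to a conductor-like polarizable continuum model of toluene at B3LYP-D3(BJ)/def2-SVP, in electronic energy, moves the barrier, counted from the reactant at its lowest located minimum, by 0.4 kcal/mol, which counts as about the same.

What lies between the two ends of the step? The path has a single stage. For the whole step the calculation has a reaction energy of -19.3 kcal/mol in free energy (harmonic, 1 atm) between the separate, relaxed molecules of the two sides at ωB97M-V/def2-TZVP//B3LYP-D3(BJ)/def2-SVP in the gas phase.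

Next come the two bonds, beginning with the new one. The optimised path shows C3-C7 measuring 1.44 Å at the product end of the path and C3-C7 measuring 1.64 Å at the transition state. The forecast of 1.85 Å for C3-C7 is 0.21 Å longer than the calculated value.

The bond to nitrogen is the other one to examine. Here the computed structures have C3-N6 measuring 1.38 Å at the reactant end of the path and C3-N6 measuring 1.79 Å at the transition state. The forecast of 1.78 Å for C3-N6 is 0.01 Å shorter than the calculated value and counts as a hit. The guess that the breaking bond would be marginally shorter than the forming one does not hold: at the transition state it is the longer of the two.

What do the three reacting atoms carry? Bond orders are Wiberg bond orders in the IAO basis and charges are IAO charges, at B3LYP-D3(BJ)/def2-SVP. The ring carbon appears as C3 with a charge of 0.08 e at the reactant end of the path and C3 with a charge of 0.09 e at the transition state. The calculation pairs N6 with a charge of -0.10 e at the reactant end of the path with N6 with a charge of -0.18 e at the transition state. The terminal carbon of the reactant appears as C7 with a charge of -0.07 e at the reactant end of the path and C7 with a charge of -0.05 e at the transition state.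

How far have the bonds come at the top of the climb? The calculation assigns a C3-C7 bond order of 0.69 and a C3-N6 bond order of 0.45. Set against the two ends of the path, C3-C7 stands at 62% of its change in bond order, and C3-N6 stands at 59% of its change in bond order. On average the two forming and breaking bonds stand at 61% of their change in bond order. The blind forecast that the transition state would be central does not hold: this is a late transition state.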